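The forecaster could see the drawn structures and the bonds that change, and it could see no number of the calculation. The step as drawn is `COC(=O)[C@:5]12[C@@H](C=O)[C@H](C)[C@H:2]([CH:7]=[CH:3]1)[O:8][C:9]2=O>>COC(=O)[C:5]1=[CH:3][CH:7]=[CH:2][C@@H](C)[C@@H]1C=O.O=[C:9]=[O:8]`. As drawn, from left to right, this step is a retro-Diels-Alder loss of carbon dioxide from the bicyclic adduct of a 2-pyrone and an alkene.

What do the structures themselves show? C5 carries the ester group and is joined to C9, the carbonyl carbon of the lactone bridge. C2 carries O8, the other end of that bridge. A double bond between C3 and C7 links the two bridgeheads. C5-C9 breaks and C2-O8 breaks, and O8 and C9 leave as carbon dioxide. C5-C3 rises to a double bond, C7-C2 rises to a double bond and C3-C7 drops to a single bond, which gives the diene of the product. O8-C9 rises to a double bond.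

How long should the two breaking bonds be at the saddle point? The forecaster reasoned that C2-O8 would be the weaker bond, allylic to the developing diene. It expected both bonds to be clearly broken but still interacting. It expected C5-C9 to be a little the longer of the two.

How high should the barrier be? The forecaster reasoned that strong bridgehead bonds would push it up. It reasoned that the stability of carbon dioxide would pull it down.

Where on the path should the saddle point lie? The forecaster judged that it would lie roughly midway between reactant and product, since the breaking bonds would be much stretched and the diene would not yet be complete.

How high is the climb in the calculation? The level is ωB97M-V/def2-TZVP//B3LYP-D3(BJ)/def2-SVP in the gas phase and the energies are given in electronic energy, unless something else is named; a barrier is counted from the reactant at its lowest located minimum. Across the methods, keeping the structures of the saddle point and of the minima on both sides as B3LYP-D3(BJ)/def2-SVP gave them, the barrier in electronic energy above the reactant at its lowest located minimum in the gas phase is 29.3 kcal/mol at B3LYP-D3(BJ)/def2-SVP, 29.0 kcal/mol at B3LYP/6-31G(d), 36.8 kcal/mol at M06-2X/def2-TZVP, 34.6 kcal/mol at ωB97X-D/6-311+G(d,p) and 36.5 kcal/mol at ωB97M-V/def2-TZVP. The blind forecast of 31.0 kcal/mol for the barrier in electronic energy above the reactant at its lowest located minimum at ωB97M-V/def2-TZVP//B3LYP-D3(BJ)/def2-SVP in the gas phase lies 5.5 kcal/mol under the calculated value.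

Does a continuum medium shift the height? Going from the gas phase to the SMD (solvation model based on density) continuum model of acetonitrile at B3LYP-D3(BJ)/def2-SVP, in electronic energy, moves the barrier, counted from the reactant at its lowest located minimum, by 0.3 kcal/mol, which counts as about the same. Going from the gas phase to the SMD (solvation model based on density) continuum model of toluene at B3LYP-D3(BJ)/def2-SVP, in electronic energy, moves the barrier, counted from the reactant at its lowest located minimum, by 0.2 kcal/mol, which counts as about the same.

What does the whole step come to? Between the two sides stands a reaction energy in electronic energy between the separate, relaxed molecules of the two sides at ωB97M-V/def2-TZVP//B3LYP-D3(BJ)/def2-SVP in the gas phase that comes to -8.2 kcal/mol.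

What does the saddle point look like? The optimised structure has a single imaginary frequency of 540i cm-1. The path has C5-C9 measuring 1.55 Å at the reactant end of the path and then C5-C9 measuring 1.84 Å at the transition state. The forecast of 2.30 Å for C5-C9 is 0.46 Å longer than the calculated value. The oxygen end of the bridge has C2-O8 measuring 1.45 Å at the reactant end of the path and then C2-O8 measuring 2.12 Å at the transition state. The forecast of 2.20 Å for C2-O8 is 0.08 Å longer than the calculated value and counts as a hit. The forecast that C5-C9 would be the longer of the two at the transition state does not hold: it is the shorter. Of the stretching of the two breaking bonds in the imaginary mode, C5-C9 makes up 67%.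

What has happened to the bonding at that point? Charges are IAO charges and bond orders are Wiberg bond orders in the IAO basis, at B3LYP-D3(BJ)/def2-SVP. The ring shows a C5-C3 bond order of 1.23 at the transition state, a C7-C2 bond order of 1.38 and a C3-C7 bond order of 1.49. The departing unit shows an O8-C9 bond order of 1.53. At O8 the path has a charge of -0.33 e on O8 at the reactant end of the path and then a charge of -0.42 e on O8 at the transition state.

How far have the breaking bonds come? The bond order of C5-C9 at the transition state, 0.54, is larger than that of C2-O8, 0.29. C5-C9 has made 40% of its change in bond order at the transition state. C2-O8 has made 68% of its change in bond order. Along the path the bonds change in one stage. On average the two breaking bonds stand at 54% of their change in bond order at the transition state. The blind forecast that the transition state would be central holds: the transition state is central.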